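`CCC(=O)[C@:3]1(C)[CH:9]=[CH:6][CH2:8][S:5]1(=O)=O>>CCC(=O)/[C:3](C)=[CH:9]/[CH:6]=[CH2:8].O=[S:5]=O`

`CC(C)C[C@@:3]1(C)[CH:9]=[CH:6][CH2:8][S:5]1(=O)=O>>CC(C)C/[C:3](C)=[CH:9]/[CH:6]=[CH2:8].O=[S:5]=O`

The two reactions drawn here belong to one class: read from left to right, each is a cheletropic loss of sulfur dioxide from a 3-sulfolene to a diene.

The single change between the two structures lies on C3: the propanoyl member carries a propanoyl group there, attached through its carbonyl carbon, and the isobutyl member carries an isobutyl group, attached through a methylene carbon. Each reactant is a five-membered ring of four carbons and one sulfur. Around the ring, in both members, C3 is bonded to S5 and to C9, C9 is double-bonded to C6, C6 is bonded to C8, and C8, a methylene carbon, is bonded to S5. S5 bears two oxygens, and C3 also bears a methyl group. In both members C3-S5 and C8-S5 break, and S5 leaves with its two oxygens as sulfur dioxide. Along the carbon chain, C3-C9 rises to a double bond, C9-C6 drops to a single bond and C6-C8 rises to a double bond. The varied group stands directly on C3, an atom that loses its bond to S5. The organic product of each member is an open-chain conjugated diene, with C8 as its methylene end and with C3 at the other end, still carrying the methyl group and the varied group.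

No structure is optimised anew for the other kind of energy: geometries and harmonic frequencies are those of B3LYP-D3(BJ)/def2-SVP; no lower barrier is named where the two lie within 1.0 kcal/mol; both members' barriers are counted from the reactant at its lowest located minimum; all barriers here come from one level, B3LYP-D3(BJ)/def2-SVP, in the gas phase; the zero-point-corrected energy is the electronic energy plus the zero-point energy of the harmonic vibrations.

In electronic energy one finds a barrier of 19.3 kcal/mol for the propanoyl member and of 22.5 kcal/mol for the isobutyl member, a gap of 3.2 kcal/mol with the propanoyl member as the lower.

In the zero-point-corrected energy the barrier is 17.6 kcal/mol for the propanoyl member and 20.6 kcal/mol for the isobutyl member; the gap is 3.0 kcal/mol, and the lower barrier is the propanoyl member's.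

Between electronic energy and the zero-point-corrected energy the two barriers move by -1.7 kcal/mol (the propanoyl member) and -1.9 kcal/mol (the isobutyl member): the gap (the isobutyl member's barrier less the propanoyl member's) goes from +3.2 kcal/mol to +3.0 kcal/mol and so moves by 0.2 kcal/mol.

Among 397 counted pairs that 293 reactions of the class form, a single barrier moves by a median of 1.9 kcal/mol, the gap of a pair by a median of 0.2 kcal/mol, signs left aside; eight of ten gaps stay within 0.3 kcal/mol; the order that is called in electronic energy, in 225 pairs, stands in the zero-point-corrected energy in 211, is turned round in none and is too close to call in 14; this pair is one of those counted.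

For a further pair of this class, carry the gap over from electronic energy to the zero-point-corrected energy unchanged and allow 0.3 kcal/mol, which covers eight cases of ten; the barriers themselves move at least twice as far: 1.9 kcal/mol in the median against 0.2 kcal/mol; these numbers leave aside how near the harmonic treatment comes to the truth.

Worked on this pair: a move of 0.2 kcal/mol, within the allowance of 0.3 kcal/mol; and the order stands: the lower barrier is the propanoyl member's in electronic energy and in the zero-point-corrected energy.

How often such an estimate holds was counted on some computed cases of the class; for further cases it may hold less often.

Outside that comparison, on the same geometries, the more reliable ωB97M-V/def2-TZVP gives electronic barriers of 33.7 kcal/mol for the propanoyl member and 36.0 kcal/mol for the isobutyl member.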